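Let us start with what the drawing gives us: `O=C1CC[N+:7](=[CH2:1])[N-:6]1.Fc1ccc([C:2]#[CH:8])cc1>>O=C1CC[N:7]2[CH2:1][C:2](c3ccc(F)cc3)=[CH:8][N:6]12`. The left-hand molecule is a five-membered ring with two adjacent nitrogens and a carbonyl group. In it, N7 carries the formal plus charge and a double bond out of the ring to the methylene carbon C1. Its neighbour N6 carries the formal minus charge, and the carbonyl group sits directly on N6. In the other molecule, C2 bears the fluorophenyl ring and C8 bears a hydrogen.

Comparing the two sides, we see that two bonds form, C1-C2 and N6-C8. As drawn, C1-N7 drops to a single bond and C2-C8 goes from a triple to a double bond. As drawn, from left to right, this step is a 1,3-dipolar cycloaddition of an azomethine imine to an alkyne.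

What might we anticipate from these structures alone? One would expect the fluorine on the aryl ring to disturb the alkyne only weakly. The forecaster reasoned that the carbonyl group would spread out the negative charge on N6 and make the dipole less reactive. It expected a small penalty for bending the linear alkyne too. For the far end of the path, the forecaster reasoned that two pi bonds would be traded for two new sigma bonds. It thought the new double bond would be conjugated with the ring nitrogen and the aryl ring. Some of that gain should be lost with the stabilisation of the dipole.

Now, how high is the pass? We fix our terms here: what follows is electronic energy at ωB97M-V/def2-TZVP on geometries from B3LYP-D3(BJ)/def2-SVP in the gas phase, with each barrier counted from the separated molecules, wherever nothing else is named. For this saddle point the calculation has a barrier that comes to 11.0 kcal/mol above the separated molecules, in electronic energy at ωB97M-V/def2-TZVP//B3LYP-D3(BJ)/def2-SVP in the gas phase. The blind forecast of 16.0 kcal/mol for the barrier in electronic energy above the separated molecules at ωB97M-V/def2-TZVP//B3LYP-D3(BJ)/def2-SVP in the gas phase was 5.0 kcal/mol too high.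

Next we ask where the count starts. The two molecules also meet in a complex on the way to the saddle point, and that gives us a second zero. Counting from there, we write down a barrier that comes to 17.7 kcal/mol above the complex of the two partners, in electronic energy at ωB97M-V/def2-TZVP//B3LYP-D3(BJ)/def2-SVP in the gas phase.

Let us now look at the distance between the two zeros with the method that produced the geometries. Counted from the complex of the two partners the barrier in electronic energy at B3LYP-D3(BJ)/def2-SVP in the gas phase is 8.0 kcal/mol higher than counted from the separated molecules. One caution: in a basis of this size each partner borrows the other's basis functions once the two are close, which lowers the complex and the transition state by a few kcal/mol against the separated molecules (basis-set superposition).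

We turn to the method and basis, and we leave every structure as it stands. With the saddle point and the minima on both sides kept as optimised at B3LYP-D3(BJ)/def2-SVP, the barrier in electronic energy above the separated molecules in the gas phase comes to 7.2 kcal/mol at B3LYP-D3(BJ)/def2-SVP, 10.0 kcal/mol at M06-2X/6-311+G(d,p), 8.4 kcal/mol at M06-2X/6-31G(d), 12.2 kcal/mol at M06-2X/def2-TZVP and 11.0 kcal/mol at ωB97M-V/def2-TZVP. We can read the shifts one at a time. In electronic energy in the gas phase, the change from B3LYP-D3(BJ)/def2-SVP to M06-2X/6-31G(d)//B3LYP-D3(BJ)/def2-SVP raises the barrier, counted from the separated molecules, by 1.2 kcal/mol. Moving along the board, in electronic energy in the gas phase, the change from B3LYP-D3(BJ)/def2-SVP to M06-2X/6-311+G(d,p)//B3LYP-D3(BJ)/def2-SVP raises the barrier, counted from the separated molecules, by 2.8 kcal/mol. The third entry is this one: in electronic energy in the gas phase, the change from B3LYP-D3(BJ)/def2-SVP to M06-2X/def2-TZVP//B3LYP-D3(BJ)/def2-SVP raises the barrier, counted from the separated molecules, by 5.0 kcal/mol.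

Where does the step lead? The path has a reaction energy that comes to -53.8 kcal/mol between the minima at the two ends of the path, in electronic energy at B3LYP-D3(BJ)/def2-SVP in the gas phase. The step also carries a reaction energy that comes to -52.2 kcal/mol between the minima at the two ends of the path, in electronic energy at ωB97M-V/def2-TZVP//B3LYP-D3(BJ)/def2-SVP in the gas phase. The two sides show a reaction energy that comes to -59.0 kcal/mol between the separate, relaxed molecules of the two sides, in electronic energy at ωB97M-V/def2-TZVP//B3LYP-D3(BJ)/def2-SVP in the gas phase. The blind forecast of -48.0 kcal/mol for the reaction energy in electronic energy between the separate, relaxed molecules of the two sides at ωB97M-V/def2-TZVP//B3LYP-D3(BJ)/def2-SVP in the gas phase was 11.0 kcal/mol too high.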